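`COC(=O)[C:9]1=[C:7]([N+](=O)[O-])[C@H:6]2O[C@@H:4]1[CH:8]=[CH:2]2`

C6-C7 and C4-C9 are the two bonds that have to break, and no bond has to form between atoms that are unbonded in the reactant: `COC(=O)[C:9]1=[C:7]([N+](=O)[O-])[C@H:6]2O[C@@H:4]1[CH:8]=[CH:2]2>>COC(=O)[C:9]#[C:7][N+](=O)[O-].o1[cH:6][cH:2][cH:8][cH:4]1`. As drawn, from left to right, this step is a retro-Diels-Alder loss of an alkyne from a 7-oxanorbornadiene to a furan. The reactant is a bicycle, a six-membered carbon ring spanned by one bridging oxygen. That oxygen joins the two bridgehead carbons, C6 and C4, each of which carries one hydrogen and is a stereocentre. Two carbon bridges of two atoms each also link the bridgeheads. One bridge is the double bond C2-C8, with a hydrogen on each carbon. The other is the double bond C9-C7, where C7 bears the nitro group and C9 the methyl ester group. With C6-C7 and C4-C9 gone, this second bridge is a separate molecule, an alkyne with C9 and C7 as its two carbons. The remaining atoms make up furan, an unsubstituted five-membered ring with one oxygen, flanked by C6 and C4. C9-C7 rises to a triple bond. C6-C2 and C8-C4 each rise to a double bond, and C2-C8 drops to a single bond. The geometries come from B3LYP-D3(BJ)/def2-SVP and stay the same at both levels; the comparison is of electronic energies in the gas phase; each reaction energy is taken between the separate, relaxed molecules of the two sides. The reaction energy of this step is 29.4 kcal/mol at M06-2X/def2-TZVP, 33.9 kcal/mol at ωB97M-V/def2-TZVP; the shift is +4.5 kcal/mol. Within the class, over 242 counted steps, the same change of level shifts the reaction energy by +4.5 kcal/mol in the median, by +3.7 kcal/mol to +5.5 kcal/mol in eight of ten; among those counted, this step lies inside that span. As to a further step of the class, the class's rule gives that step's reaction energy at ωB97M-V/def2-TZVP as the one at M06-2X/def2-TZVP plus 4.5 kcal/mol, give or take 1.0 kcal/mol (how far that span reaches from its median); what the margin covers is the shift's spread among the counted steps, not the error of either level. Worked on this step, 29.4 kcal/mol plus 4.5 kcal/mol makes 33.9 kcal/mol: the value at ωB97M-V/def2-TZVP, to the tenth.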